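Exam question: trace the reaction below along its path, from the reactant end to the product end, and state how high its barrier stands.

The molecule at the reactant end of the path is a five-membered ring. With its labels it is `C[C:6]1=[C:9](C(=O)C(F)(F)F)[C:3](=[O:1])[C:2](=[O:10])[N:5]1C`. N5 carries a methyl group and is bonded to C2 and C6. C2 carries O10 as a carbonyl oxygen, C3 carries O1 in the same way, and C2 and C3 are bonded to each other. C6 carries a second methyl group and is double bonded to C9. C9 is also bonded to C3 and bears a carbonyl group that ends in a trifluoromethyl group.

The reaction as drawn is `C[C:6]1=[C:9](C(=O)C(F)(F)F)[C:3](=[O:1])[C:2](=[O:10])[N:5]1C>>C/[C:6]([C:9](C(=O)C(F)(F)F)=[C:3]=[O:1])=[N:5]\C.[C-:2]#[O+:10]`. As drawn, from left to right, this step is a loss of carbon monoxide from a pyrrole-2,3-dione to an imidoylketene. Two bonds break, N5-C2 and C2-C3, and both end at C2. C2 leaves with O10 as carbon monoxide, `[C-]#[O+]`. What remains is the open chain `C/[N:5]=[C:6](\C)[C:9](=[C:3]=[O:1])C(=O)C(F)(F)F`. In that chain N5-C6 rises to a double bond, C3-C9 rises to a double bond, and C9-C6 drops to a single bond, while in the carbon monoxide C2-O10 rises to a triple bond. C3 carries O1 in the chain, C9 keeps its carbonyl group with the trifluoromethyl group, and the methyl groups stay on N5 and C6.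

For the numbers from here on, energies are given in electronic energy at B3LYP-D3(BJ)/def2-SVP in the gas phase, unless something else is named, and a barrier is counted from the minimum at the reactant end of the path. Throughout, the bond orders are of Wiberg's kind, in the IAO basis. Along the path the bonds change in one stage.

The bonds to watch along the path are N5-C2 and C2-C3, the two links of C2 to the ring. At 51% of the stretch of the path in which the bonds change the electronic energy at B3LYP-D3(BJ)/def2-SVP in the gas phase is 48.5 kcal/mol above the minimum at the reactant end of the path, with N5-C2 at 2.04 Å (bond order 0.35), C2-C3 at 2.22 Å (0.30).

Where does the transition state lie? The transition state lies at 61% of the stretch of the path in which the bonds change.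

How high is the barrier? The calculation gives a barrier in electronic energy above the minimum at the reactant end of the path at B3LYP-D3(BJ)/def2-SVP in the gas phase that comes to 49.1 kcal/mol. Beside it stands a barrier in electronic energy above the minimum at the reactant end of the path at ωB97M-V/def2-TZVP//B3LYP-D3(BJ)/def2-SVP in the gas phase that comes to 45.0 kcal/mol.

How far have the two breaking bonds changed at the transition state? The two breaking bonds have made 77% of their change in bond order at the transition state, on average: by that measure (under 40% early, over 60% late) it is late; where it lies on the way, in per cent of the stretch, is another measure.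

Beyond the transition state, the atoms to watch are again N5, C2 and C3. At 98% of the stretch of the path in which the bonds change the electronic energy at B3LYP-D3(BJ)/def2-SVP in the gas phase is 45.4 kcal/mol above the minimum at the reactant end of the path, with N5-C2 at 2.51 Å (bond order 0.10), C2-C3 at 2.79 Å (0.03). The point at 98% of that stretch is not the path's end: its energy stands 7.0 kcal/mol above the minimum at the product end of the path. The step carries a reaction energy of 38.4 kcal/mol in electronic energy between the minima at the two ends of the path at B3LYP-D3(BJ)/def2-SVP in the gas phase. This step's reaction energy is better taken from ωB97M-V/def2-TZVP, which on the same geometries gives +29.2 kcal/mol.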